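Student: When the ring of this imine comes apart into two fragments, how does that look along the path, and how high is the climb?

Tutor: Let us begin at the reactant end, where every bond is still as drawn. The reactant is `C=C1CC=NC1`, and with labels on the reacting atoms it reads `C=[C:4]1[CH2:2][N:6]=[CH:3][CH2:9]1`. It is a ring of five atoms. Go round it: C4 carries the methylene group outside the ring and is bonded to C2 on one side and to C9 on the other. C2 is bonded to N6, N6 is doubly bonded to C3, and C3 is bonded to C9, which closes the ring.

Now look at the products, `[N+:6](=[CH-:3])=[CH2:2]` and `C=[C:4]=[CH2:9]`. One fragment keeps C2, N6 and C3, the other keeps C4, C9 and the outer methylene carbon. Two ring bonds link these two sets of atoms. C9-C3 breaks, and C2-C4 breaks. Inside the fragments, C9-C4 rises to a double bond, and C2-N6 rises to a double bond. All five ring atoms take part, so the reacting atoms form a ring of five atoms at the transition state.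

That leaves several things open. How long are the two breaking bonds at points along the way, and what is the energy there? Where on the path does the transition state lie? Has one of the breaking bonds come further than the other when it is reached? And how high is the barrier?

Two conventions come in before any number. For the energies, what follows is electronic energy at B3LYP-D3(BJ)/def2-SVP in the gas phase wherever nothing else is named, with each barrier counted from the minimum at the reactant end of the path. For the bonds, by bond order is meant the Wiberg bond order in the IAO basis.

Start near the beginning of the stretch and look at the two bonds that link the fragments: at 4% of the stretch of the path in which the bonds change the electronic energy at B3LYP-D3(BJ)/def2-SVP in the gas phase is 17.2 kcal/mol above the minimum at the reactant end of the path, with C9-C3 at 1.79 Å (bond order 0.92), C2-C4 at 1.61 Å (0.95).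

Keep your eye on the same two distances and their bond orders, and move on toward the product end. Does the breaking come in separate phases? In the calculation, along the path the bonds change in one stage. Each breaking bond has a midpoint of its own: C9-C3 reaches half of its change at 51% of the stretch of the path in which the bonds change, and C2-C4 reaches half of its change at 54% of that stretch.

Where is the top? On this scale, the transition state comes at 72% of that stretch. Judged by how far the bond changes have come, the transition state is late. As for the two breaking bonds there, C9-C3 and C2-C4 are about equally far along at the transition state.

Close by the top, look once again at what still holds the fragments to each other: at 75% of the stretch of the path in which the bonds change the electronic energy at B3LYP-D3(BJ)/def2-SVP in the gas phase is 88.6 kcal/mol above the minimum at the reactant end of the path, with C9-C3 at 2.54 Å (bond order 0.20), C2-C4 at 2.44 Å (0.20).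

What remains is the height of the climb itself. The path's own saddle point has a barrier of 88.7 kcal/mol in electronic energy above the minimum at the reactant end of the path at B3LYP-D3(BJ)/def2-SVP in the gas phase. On the same geometries, the second computed value is a barrier of 96.6 kcal/mol in electronic energy above the minimum at the reactant end of the path at ωB97M-V/def2-TZVP//B3LYP-D3(BJ)/def2-SVP in the gas phase.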